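`NC(=C=O)[C:1](=[N+:8]=[CH-:9])[CH3:3]`

A: Take the ring of atoms in which the bonds change: C1, C3, H3, C9 and N8. At the saddle point these reacting atoms form a ring of five.

B: Start from the drawing, then. What is joined to what?

A: The reactant is `NC(=C=O)[C:1](=[N+:8]=[CH-:9])[CH3:3]`. C1 carries the methyl carbon C3 and is doubly bonded to N8, which bears the formal positive charge. N8 is in turn doubly bonded to C9, the terminal carbon with the formal negative charge. H3 is one of the hydrogens on C3.

B: And H3 travels from one end to the other?

A: Yes. C3-H3 breaks and C9-H3 forms. C1-C3 rises to a double bond, and C1-N8 drops to a single bond. The product is `NC(=C=O)[C:1]([N:8]=[CH2:9])=[CH2:3]`, drawn free of formal charges. The amino group and the ketene unit on the neighbouring carbon stay as drawn.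

B: Where do the structures come from?

A: The saddle point and the minima on both sides of it were optimised at B3LYP-D3(BJ)/def2-SVP, and the other levels are single points on those structures.

B: Then two questions stay open. How high is the barrier for this hydrogen shift, and how does the number move when the level changes?

A: A convention comes before any energy: barriers are counted from the minimum at the reactant end of the path; unless something else is named they are given in electronic energy, in the gas phase, at B3LYP-D3(BJ)/def2-SVP.

B: Good. Now the barriers, the two variants of one functional and then the other level.

A: For this hydrogen shift, keeping the structures of the saddle point and of the minima on both sides as B3LYP-D3(BJ)/def2-SVP gave them, the barrier in electronic energy above the minimum at the reactant end of the path in the gas phase is 29.7 kcal/mol at B3LYP-D3(BJ)/def2-SVP, 30.0 kcal/mol at B3LYP/def2-SVP and 31.0 kcal/mol at M06-2X/def2-TZVP.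

B: What of the reaction energies?

A: At the geometry's own level the step has a reaction energy of -19.1 kcal/mol in electronic energy between the minima at the two ends of the path at B3LYP-D3(BJ)/def2-SVP in the gas phase. The next level yields a reaction energy of -18.8 kcal/mol in electronic energy between the minima at the two ends of the path at B3LYP/def2-SVP//B3LYP-D3(BJ)/def2-SVP in the gas phase. From the third comes a reaction energy of -22.5 kcal/mol in electronic energy between the minima at the two ends of the path at M06-2X/def2-TZVP//B3LYP-D3(BJ)/def2-SVP in the gas phase.

B: What does the dispersion term do to the barrier?

A: In the calculation, at B3LYP-D3(BJ)/def2-SVP, in electronic energy, the D3(BJ) dispersion term moves the barrier, counted from the minimum at the reactant end of the path, by 0.2 kcal/mol, which counts as about the same.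

B: And the shift for the remaining level?

A: For this saddle point, set against B3LYP-D3(BJ)/def2-SVP, M06-2X/def2-TZVP//B3LYP-D3(BJ)/def2-SVP raises the barrier, counted from the minimum at the reactant end of the path, by 1.2 kcal/mol, both in electronic energy in the gas phase.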